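The bonds to be made and broken are read from the labels of `O=[C:7]=[CH:8]/[CH:9]=[C:2](/c1cccnc1)[CH:6]=[CH2:1]>>O=[C:7]1[CH2:1][CH:6]=[C:2](c2cccnc2)[CH:9]=[CH:8]1`. The step drawn here, read from left to right, is a six-electron ring closure of a dienylketene to a cyclohexa-2,4-dienone. The reactant `[CH2:1]=[CH:6]/[C:2](=[CH:9]\[CH:8]=[C:7]=O)c1cccnc1` is an open carbon chain. At one end stands the ketene carbon C7, which bears the oxygen and is double-bonded to C8. At the other end stands C1, an unsubstituted methylene carbon double-bonded to C6. Between them, C8 is singly bonded to C9, C9 is double-bonded to C2, and C2 is singly bonded to C6. C2 also bears a pyridine ring, attached through a ring carbon that is separated from the ring nitrogen by one further ring carbon. The product `O=[C:7]1[CH:8]=[CH:9][C:2](c2cccnc2)=[CH:6][CH2:1]1` is a six-membered carbocyclic ketone. One new bond forms, C7-C1, and no bond breaks. C7-C8 drops to a single bond, and C8-C9 rises to a double bond. C9-C2 drops to a single bond, C2-C6 rises to a double bond, and C6-C1 drops to a single bond. C7 ends as the ketone carbon, with its oxygen, and C1 ends as a ring methylene between C7 and C6. All barriers rest on electronic energies from B3LYP-D3(BJ)/def2-SVP; barriers are heights above the minimum at the reactant end of the path; nothing was optimised in a solvent model: the gas-phase geometries are kept, and the energy in such a model is computed on them as they are. The barrier of this step is 6.9 kcal/mol in the gas phase, 6.5 kcal/mol in a conductor-like polarizable continuum model of acetonitrile, and the shift is -0.4 kcal/mol. Across the 67 steps counted in this class, the median of the shifts is -0.4 kcal/mol, and -0.5 kcal/mol to -0.1 kcal/mol is the span of eight in ten; this step, itself counted, lies within that span. With a further step of the class in view, to get the barrier in the conductor-like model of acetonitrile, take 0.4 kcal/mol off the one in the gas phase; the margin on that is 0.3 kcal/mol, the span's greatest distance from the median; the margin is as wide as the shift scatters in the class and says nothing of a model's accuracy; at 0.3 kcal/mol the margin is over half of the median's 0.4 kcal/mol: the rule says which way the barrier shifts rather than how far. Put to this step, the rule gives 6.9 kcal/mol less 0.4 kcal/mol, or 6.5 kcal/mol: to the tenth the barrier computed in the conductor-like model of acetonitrile; the barrier in the gas phase, left as it is, lies 0.4 kcal/mol from the value computed in the conductor-like model of acetonitrile.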